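Both paths start from one molecule, `C[C@:3]1(c2cccnc2)[CH:1]=[CH:2][C:5]1=O`. It is a four-membered ring ketone: C5 carries the oxygen, C1 and C2 share the ring double bond, and C3 carries a methyl group and a pyridine ring. Both paths also open this ring through the same bond changes, drawn here for the first of them: `C[C@:3]1(c2cccnc2)[CH:1]=[CH:2][C:5]1=O>>C/[C:3](c1cccnc1)=[CH:1]/[CH:2]=[C:5]=O`. C5-C3 breaks and the ring opens. C1-C3 rises to a double bond, C2-C1 drops to a single bond, and C5-C2 rises to a double bond. The result is an open chain in which C5 is doubly bonded to both C2 and its oxygen.

The fork lies at C1-C3, where the two products part. In `C/C(=C/C=C=O)c1cccnc1`, the Z-alkene, the pyridine ring stands on the same side of that double bond as the chain. In `C/C(=C\C=C=O)c1cccnc1`, the E-alkene, the methyl group stands on that side. The atoms and the bonds are shared, and the two paths differ in the geometry they give that double bond.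

For the bond changes on each path, by bond order is meant the Wiberg bond order in the IAO basis, at B3LYP-D3(BJ)/def2-SVP. How long is C5-C3 at each transition state? How much of its change in bond order has it made there? How high is each barrier, and can one path be named over the other?

Take the Z-alkene path. The optimised structure has a C5-C3 distance of 2.11 Å at the Z-alkene transition state, and C5-C3 stands at 60% of its change in bond order. Now the E-alkene path. Its optimised structure has a C5-C3 distance of 2.15 Å at the E-alkene transition state, and C5-C3 stands at 62% of its change in bond order.

The next question is the height of the two saddle points. Here the level is ωB97M-V/def2-TZVP//B3LYP-D3(BJ)/def2-SVP in the gas phase, energies are told in electronic energy and a barrier is measured from the minimum at the reactant end of the path, save where something else is named. Set side by side, the barrier in electronic energy above the minimum at the reactant end of the path at ωB97M-V/def2-TZVP//B3LYP-D3(BJ)/def2-SVP in the gas phase on the Z-alkene path, 28.5 kcal/mol, and that on the E-alkene path, 27.8 kcal/mol, are about the same. Put as a gap, the barrier in electronic energy above the minimum at the reactant end of the path at ωB97M-V/def2-TZVP//B3LYP-D3(BJ)/def2-SVP in the gas phase of the E-alkene path and that of the Z-alkene path lie 0.7 kcal/mol apart, which counts as about the same. As for a verdict, the E-alkene path and the Z-alkene path lie too close to name a winner.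

What sets the two transition states apart? Start with the breaking bond, where C5-C3 at the Z-alkene transition state, 2.11 Å, is shorter than that bond at the E-alkene transition state, 2.15 Å. Turning from distance to bond order, the share of its change in bond order that C5-C3 has made at the Z-alkene transition state, 60%, and that at the E-alkene transition state, 62%, are about the same. Where does each saddle point stand on its path? In the calculation, the Z-alkene transition state is central, and the E-alkene transition state is late.

And the two open chains, set against the ring they come from? Here the reaction energy in electronic energy between the minima at the two ends of the path at ωB97M-V/def2-TZVP//B3LYP-D3(BJ)/def2-SVP in the gas phase on the Z-alkene path, -4.0 kcal/mol, and that on the E-alkene path, -3.6 kcal/mol, are about the same.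

The geometries themselves give a second pair of barriers. The Z-alkene path has a 24.2 kcal/mol barrier in electronic energy above the minimum at the reactant end of the path at B3LYP-D3(BJ)/def2-SVP in the gas phase on the Z-alkene path. The E-alkene path has a 22.7 kcal/mol barrier in electronic energy above the minimum at the reactant end of the path at B3LYP-D3(BJ)/def2-SVP in the gas phase on the E-alkene path.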